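The forecaster could see the drawn structures and the bonds that change, but it could see no number of the calculation. The reaction as drawn is `CC(C)/[CH:3]=[S+:9]/[O-:2].c1cncc([C:1]#[CH:4])c1>>CC(C)[C@H:3]1[S:9][O:2][C:1](c2cccnc2)=[CH:4]1`. As drawn, from left to right, this step is a 1,3-dipolar cycloaddition of a sulfine (a thiocarbonyl oxide) to an alkyne. Partner A is `CC(C)/[CH:3]=[S+:9]/[O-:2]`, which bears O2, C3 and S9, and partner B is `[CH:4]#[C:1]c1cccnc1`, which bears C1 and C4.

Anyone can read the connectivity from these drawings. In partner A the chain runs from C3 through S9 to O2, and C3 carries the isopropyl group and one hydrogen. In partner B the triple bond joins C1, which carries the pyridine ring, to C4, the terminal carbon. Two bonds form, C3-C4 and O2-C1, and they close a ring of five atoms. C3-S9 drops to a single bond, and C4-C1 drops to a double bond inside the new ring.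

The forecaster reasoned that C3 would be the richer end of the sulfine and would reach for the terminal carbon C4. It reasoned that the oxygen would close onto C1, the carbon bearing the aryl group. The pyridyl group was expected to lower the acceptor orbital of the alkyne and help the carbon-carbon bond to lead. The forecaster thought that the carbon-oxygen bond should lag, and it expected O2-C1 to keep the longer distance at the saddle point. The isopropyl group was thought to add little to the barrier. The forecaster judged the sulfine a moderate dipole, and it judged the alkyne a somewhat stiff dipolarophile; from these two points it inferred its figure for the barrier. The forecaster concluded that the transition state would be central, with both distances beyond bonding and the triple bond only modestly bent.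

The geometry comes next. The optimised transition state has C3-C4 at 2.08 Å at the transition state. The forecast of 2.15 Å for C3-C4 was 0.07 Å too long, which counts as a hit. On the oxygen side the structure shows O2-C1 at 2.48 Å. The forecast of 2.40 Å for O2-C1 was 0.08 Å too short, which counts as a hit. For comparison, the finished ring has C3-C4 at 1.51 Å at the product end of the path and O2-C1 at 1.37 Å.

How far have the bonds come in electronic terms? Here the bond orders are of Wiberg's kind, in the IAO basis and the charges are IAO charges, at B3LYP-D3(BJ)/def2-SVP. The computed structure carries C3-C4 with a bond order of 0.41 at the transition state and O2-C1 with a bond order of 0.18. The bonds inherited from the partners show C3-S9 with a bond order of 1.30, C4-C1 with a bond order of 2.44 and S9-O2 with a bond order of 1.19. C3-C4 stands at 40% of its change in bond order, and O2-C1 stands at 17% of its change in bond order. The two forming bonds have made 29% of their change in bond order on average. The blind forecast that the transition state would be central does not hold: the transition state is early. Along the path the bonds change in one stage.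

The orbitals of the separate partners supply two gaps, a gap of 5.2 eV from the HOMO of partner A to the LUMO of partner B at B3LYP-D3(BJ)/def2-SVP and a gap of 5.0 eV from the HOMO of partner B to the LUMO of partner A at B3LYP-D3(BJ)/def2-SVP.

Now the energies. The level is ωB97M-V/def2-TZVP//B3LYP-D3(BJ)/def2-SVP in the gas phase and the energies are given in electronic energy, unless something else is named; a barrier is counted from the complex of the two partners. Over the whole step the calculation gives a reaction energy of -50.8 kcal/mol in electronic energy between the minima at the two ends of the path at ωB97M-V/def2-TZVP//B3LYP-D3(BJ)/def2-SVP in the gas phase. Reaching the saddle point has its price in distortion. The electronic distortion energy of partner B at B3LYP-D3(BJ)/def2-SVP in the gas phase, 8.2 kcal/mol, is smaller than that of partner A, 12.3 kcal/mol. Next comes an electronic interaction energy of -10.9 kcal/mol between the two distorted partners at the transition state at B3LYP-D3(BJ)/def2-SVP in the gas phase. Two barriers remain. In the calculation the first of them is a barrier in electronic energy above the separated molecules at B3LYP-D3(BJ)/def2-SVP in the gas phase that comes to 9.5 kcal/mol. The computed path then arrives at a barrier in electronic energy above the complex of the two partners at ωB97M-V/def2-TZVP//B3LYP-D3(BJ)/def2-SVP in the gas phase that comes to 24.2 kcal/mol. The blind forecast of 20.0 kcal/mol for the barrier in electronic energy above the complex of the two partners at ωB97M-V/def2-TZVP//B3LYP-D3(BJ)/def2-SVP in the gas phase was 4.2 kcal/mol too low.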